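On the board we have `CO[C:7](=O)[C@:5]1(C)[CH:2]=[CH:9][CH:3]=[C:1]1C(F)F`, and we begin by reading the groups off it. The ring has five carbon atoms and two drawn double bonds. C5 is the ring carbon with no double bond. It carries a methyl group and the ester group, and C7 is the carbonyl carbon of that ester. Two ring carbons stand next to C5. On one side sits C2, which bears a hydrogen and is double-bonded to C9. On the other side sits C1, which bears the difluoromethyl group and is double-bonded to C3. C9 and C3 each bear a hydrogen, and a drawn single bond joins them.

So the ester group has two neighbours to move to, and we write both moves down. The first is the shift away from the group, drawn as `CO[C:7](=O)[C@:5]1(C)[CH:2]=[CH:9][CH:3]=[C:1]1C(F)F>>CO[C:7](=O)[C@H:2]1[C:5](C)=[C:1](C(F)F)[CH:3]=[CH:9]1`. Here C7-C2 forms and C7-C5 breaks. Around the ring, C5-C1 rises to a double bond and C9-C3 rises to a double bond, while C2-C9 drops to a single bond and C3-C1 drops to a single bond. The second is the shift onto the substituted carbon, drawn as `CO[C:7](=O)[C@:5]1(C)[CH:2]=[CH:9][CH:3]=[C:1]1C(F)F>>CO[C:7](=O)[C@:1]1(C(F)F)[C:5](C)=[CH:2][CH:9]=[CH:3]1`. Here C7-C1 forms and C7-C5 breaks. This time C5-C2 rises to a double bond and C3-C9 rises to a double bond, while C1-C3 drops to a single bond and C9-C2 drops to a single bond. The methyl group stays on C5 in both drawings. The two paths share the bond that breaks and part company at the carbon that receives C7.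

From these structures the forecaster reasoned that the shift onto the substituted carbon would build a new quaternary center at C1. The migrating carbon would have to arrive at a ring carbon already holding the difluoromethyl group, and that should raise the energy of the transition state. The forecaster thought that the arriving ester group would meet less resistance at the hydrogen-bearing C2. The forecaster argued that the difluoromethyl group would draw density from C1 and would make it a poorer terminus for the migrating group. The forecaster expected that the shift away from the group would have the lower barrier, and that the two barriers would be clearly apart.

Barriers are counted from the reactant at its lowest located minimum; unless something else is named they are given in electronic energy, in the gas phase, at ωB97M-V/def2-TZVP//B3LYP-D3(BJ)/def2-SVP. Now the two barriers. The blind forecast that the shift away from the group path would have the lower barrier does not hold: the barrier in electronic energy above the reactant at its lowest located minimum at ωB97M-V/def2-TZVP//B3LYP-D3(BJ)/def2-SVP in the gas phase on the shift away from the group path, 30.7 kcal/mol, and that on the shift onto the substituted carbon path, 31.4 kcal/mol, are about the same.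

Let us walk each path up to its saddle point and look at the new bond to C7. The bond orders are of Wiberg's kind, in the IAO basis, at B3LYP-D3(BJ)/def2-SVP. We take the shift away from the group, with its new bond at C2. C7-C2 has covered 45% of the way to its product bond order at the transition state of the shift away from the group path. We turn to the shift onto the substituted carbon, with its new bond at C1. C7-C1 has covered 50% of the way to its product bond order at the transition state of the shift onto the substituted carbon path. Now the breaking bond on this same path. At the transition state of the shift onto the substituted carbon path, C7-C5 and C7-C1 are about equally far along. Where does each saddle point stand between reactant and product? The transition state is central in both paths.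

We set the two barriers side by side on the board. The barrier in electronic energy above the reactant at its lowest located minimum at ωB97M-V/def2-TZVP//B3LYP-D3(BJ)/def2-SVP in the gas phase of the shift onto the substituted carbon path and that of the shift away from the group path lie 0.7 kcal/mol apart, which counts as about the same. The shift away from the group path and the shift onto the substituted carbon path lie too close to name a winner.

What tells the two saddle points apart? We look at the balance of the bond changes on each path. The synchronicity at the transition state of the shift onto the substituted carbon path, 0.98, is larger than that at the transition state of the shift away from the group path, 0.89. Then we look at how far the bonds have come. The two paths are about the same in the mean share of their change in bond order that the two forming and breaking bonds have made and the share of its change in bond order that C7-C5 has made, all at the transition state.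

Now the two products, each with the ester group on its new ring carbon. The reaction energy in electronic energy between the separate, relaxed molecules of the two sides at ωB97M-V/def2-TZVP//B3LYP-D3(BJ)/def2-SVP in the gas phase on the shift away from the group path, 0.4 kcal/mol, and that on the shift onto the substituted carbon path, -0.6 kcal/mol, are about the same. We end with the two barriers again, at the level of the geometries. The barrier in electronic energy above the reactant at its lowest located minimum at B3LYP-D3(BJ)/def2-SVP in the gas phase on the shift away from the group path, 29.6 kcal/mol, and that on the shift onto the substituted carbon path, 29.5 kcal/mol, are about the same.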